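Let us put the step on the board and read off what sits on each reacting atom: `C[C:1]#[CH:7].c1cncc([S:8][OH:4])c1>>C/[CH:1]=[CH:7]/[S@@:8](c1cccnc1)=[O:4]`. C1 carries the methyl group, and C7, the end of the alkyne, carries one hydrogen. S8 carries the pyridine ring and O4, and O4 carries H4. Two bonds form, C1-H4 and C7-S8, and O4-H4 breaks. In the product, S8 keeps the ring and O4, and C7 is the carbon that holds the sulfur.

The step drawn here, read from left to right, is a syn addition of a sulfenic acid to an alkyne over five centres, giving the vinyl sulfoxide.

Two questions go on the board. How high is the barrier of this one saddle point? And which number belongs to which kind of energy and to which level?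

We need a convention before any number: unless something else is named, an energy here is an electronic energy at ωB97M-V/def2-TZVP on geometries from B3LYP-D3(BJ)/def2-SVP in the gas phase and a barrier is counted from the separated molecules. We start with the bare electronic energy, and in the calculation the saddle point has a barrier that comes to 17.6 kcal/mol above the separated molecules, in electronic energy at ωB97M-V/def2-TZVP//B3LYP-D3(BJ)/def2-SVP in the gas phase.

Now we walk through the kinds of energy one at a time. Zero-point energy is the vibrational energy that a molecule retains even in its lowest vibrational state. With that term included, the saddle point has a barrier that comes to 16.2 kcal/mol above the separated molecules, in electronic energy with zero-point energy at ωB97M-V/def2-TZVP//B3LYP-D3(BJ)/def2-SVP in the gas phase. Enthalpy is the next kind, and for it we write down a barrier that comes to 15.6 kcal/mol above the separated molecules, in enthalpy at ωB97M-V/def2-TZVP//B3LYP-D3(BJ)/def2-SVP in the gas phase. Free energy comes after that, and the step carries a barrier that comes to 27.1 kcal/mol above the separated molecules, in free energy (harmonic, 1 atm) at ωB97M-V/def2-TZVP//B3LYP-D3(BJ)/def2-SVP in the gas phase. The treatment of the low modes is the next thing to vary, and the board now has a barrier that comes to 27.7 kcal/mol above the separated molecules, in free energy (low modes after Grimme, 1 atm) at ωB97M-V/def2-TZVP//B3LYP-D3(BJ)/def2-SVP in the gas phase. Then comes the standard state, where we write a barrier that comes to 25.2 kcal/mol above the separated molecules, in free energy (harmonic, 1 M) at ωB97M-V/def2-TZVP//B3LYP-D3(BJ)/def2-SVP in the gas phase. Beside it goes the version with the low modes treated, a barrier that comes to 25.8 kcal/mol above the separated molecules, in free energy (low modes after Grimme, 1 M) at ωB97M-V/def2-TZVP//B3LYP-D3(BJ)/def2-SVP in the gas phase.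

Now we return to electronic energy and keep the geometries while the level changes. On the geometries optimised at B3LYP-D3(BJ)/def2-SVP, the saddle point's and those of the minima on both sides, the barrier in electronic energy above the separated molecules in the gas phase comes to 12.3 kcal/mol at B3LYP-D3(BJ)/def2-SVP, 17.1 kcal/mol at B3LYP/6-31G(d), 13.2 kcal/mol at B3LYP-D3(BJ)/def2-TZVP, 17.2 kcal/mol at ωB97X-D/def2-TZVP and 17.6 kcal/mol at ωB97M-V/def2-TZVP. We can take the changes one by one. To begin with, in electronic energy in the gas phase, the change from B3LYP-D3(BJ)/def2-SVP to B3LYP/6-31G(d)//B3LYP-D3(BJ)/def2-SVP raises the barrier, counted from the separated molecules, by 4.8 kcal/mol. Next, in electronic energy in the gas phase, the change from B3LYP-D3(BJ)/def2-SVP to B3LYP-D3(BJ)/def2-TZVP//B3LYP-D3(BJ)/def2-SVP moves the barrier, counted from the separated molecules, by 0.9 kcal/mol: the two values count as about the same. Then, in electronic energy in the gas phase, the change from B3LYP-D3(BJ)/def2-SVP to ωB97X-D/def2-TZVP//B3LYP-D3(BJ)/def2-SVP raises the barrier, counted from the separated molecules, by 4.9 kcal/mol.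

Where does the step lead? The step reaches a reaction energy of -20.0 kcal/mol between the minima at the two ends of the path, in electronic energy at ωB97M-V/def2-TZVP//B3LYP-D3(BJ)/def2-SVP in the gas phase. The path also shows a reaction energy of -12.4 kcal/mol between the minima at the two ends of the path, in electronic energy at B3LYP-D3(BJ)/def2-SVP in the gas phase.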